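What sits at the reacting atoms has to be known before anything else, and the drawing supplies it: `CC(C)/[CH:1]=[S+:7]/[O-:6].C[C:9](c1ccoc1)=[CH2:4]>>CC(C)[C@H:1]1[S:7][O:6][CH2:4][C@@:9]1(C)c1ccoc1`. C1 carries an isopropyl group and one hydrogen and is doubly bonded to S7, which bears O6. S7 has the positive formal charge and O6 the negative one. C9 carries a methyl group and a furyl group and is doubly bonded to C4, a methylene end. The step drawn here, read from left to right, is a 1,3-dipolar cycloaddition of a sulfine (a thiocarbonyl oxide) to an alkene. Which bonds have to change? C1-C9 forms and O6-C4 forms, C1-S7 drops to a single bond, and C9-C4 drops to a single bond. The product ring has five members: C1, S7, O6, C4 and C9.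

What should such a step cost? The forecaster reasoned that the groups on C1 and C9 would meet at the new bond between them and raise the barrier. It thought that conjugation of the furyl group with the alkene would help the interaction with the dipole. It also judged the sulfine to be a mild dipole. And what should the step release? The forecaster reasoned that trading two pi bonds for two sigma bonds should be strongly favorable. It expected the weak sulfur-oxygen single bond in the ring to give some of that back. It expected the lost conjugation between alkene and furan and the three substituents on adjacent ring atoms to cost something as well.

Before any energy means anything, its terms must be fixed: energies are given in electronic energy at ωB97M-V/def2-TZVP//B3LYP-D3(BJ)/def2-SVP in the gas phase, unless something else is named, and a barrier is counted from the separated molecules. The calculation arrives at a barrier in electronic energy above the separated molecules at ωB97M-V/def2-TZVP//B3LYP-D3(BJ)/def2-SVP in the gas phase that comes to 20.7 kcal/mol. The blind forecast of 22.0 kcal/mol for the barrier in electronic energy above the separated molecules at ωB97M-V/def2-TZVP//B3LYP-D3(BJ)/def2-SVP in the gas phase lies 1.3 kcal/mol over the calculated value and counts as a hit.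

From where else could the count start? The two partners also form a complex, a minimum at the reactant end of the path. Counting from that complex yields a barrier in electronic energy above the complex of the two partners at ωB97M-V/def2-TZVP//B3LYP-D3(BJ)/def2-SVP in the gas phase that comes to 26.5 kcal/mol. How far apart do the two zeros lie on the geometry's own level? Counted from the complex of the two partners the barrier in electronic energy at B3LYP-D3(BJ)/def2-SVP in the gas phase is 9.4 kcal/mol higher than counted from the separated molecules. The depth of the complex is no sharp number here: in a double-zeta basis close partners borrow each other's basis functions, and that lowers both the complex and the transition state by a few kcal/mol against the separated molecules.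

What does the level of theory do when the geometries stay fixed? On the geometries optimised at B3LYP-D3(BJ)/def2-SVP, the saddle point's and those of the minima on both sides, the barrier in electronic energy above the separated molecules in the gas phase comes to 8.6 kcal/mol at B3LYP-D3(BJ)/def2-SVP, 22.8 kcal/mol at B3LYP/6-31G(d), 20.4 kcal/mol at M06-2X/def2-TZVP, 8.2 kcal/mol at PBE0-D3(BJ)/def2-SVP and 20.7 kcal/mol at ωB97M-V/def2-TZVP. How far does each move carry the barrier? In electronic energy in the gas phase, the change from B3LYP-D3(BJ)/def2-SVP to B3LYP/6-31G(d)//B3LYP-D3(BJ)/def2-SVP raises the barrier, counted from the separated molecules, by 14.2 kcal/mol. In electronic energy in the gas phase, the change from B3LYP-D3(BJ)/def2-SVP to M06-2X/def2-TZVP//B3LYP-D3(BJ)/def2-SVP raises the barrier, counted from the separated molecules, by 11.8 kcal/mol. In electronic energy in the gas phase, the change from B3LYP-D3(BJ)/def2-SVP to PBE0-D3(BJ)/def2-SVP//B3LYP-D3(BJ)/def2-SVP moves the barrier, counted from the separated molecules, by 0.4 kcal/mol, which counts as about the same.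

And a surrounding continuum, tried at the geometry's own level? Going from the gas phase to a conductor-like polarizable continuum model of toluene at B3LYP-D3(BJ)/def2-SVP, in electronic energy, raises the barrier, counted from the separated molecules, by 1.7 kcal/mol, and going from the gas phase to the SMD (solvation model based on density) continuum model of toluene at B3LYP-D3(BJ)/def2-SVP, in electronic energy, raises the barrier, counted from the separated molecules, by 2.3 kcal/mol. Going from the gas phase to a conductor-like polarizable continuum model of acetonitrile at B3LYP-D3(BJ)/def2-SVP, in electronic energy, raises the barrier, counted from the separated molecules, by 3.2 kcal/mol, and going from the gas phase to the SMD (solvation model based on density) continuum model of acetonitrile at B3LYP-D3(BJ)/def2-SVP, in electronic energy, raises the barrier, counted from the separated molecules, by 3.1 kcal/mol.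

Where does the step lead? The path ends with a reaction energy of -25.5 kcal/mol in electronic energy between the minima at the two ends of the path at B3LYP-D3(BJ)/def2-SVP in the gas phase. The same two minima have a reaction energy of -21.8 kcal/mol in electronic energy between the minima at the two ends of the path at ωB97M-V/def2-TZVP//B3LYP-D3(BJ)/def2-SVP in the gas phase. The separate molecules have a reaction energy of -31.6 kcal/mol in electronic energy between the separate, relaxed molecules of the two sides at ωB97M-V/def2-TZVP//B3LYP-D3(BJ)/def2-SVP in the gas phase. The blind forecast of -28.0 kcal/mol for the reaction energy in electronic energy between the separate, relaxed molecules of the two sides at ωB97M-V/def2-TZVP//B3LYP-D3(BJ)/def2-SVP in the gas phase lies 3.6 kcal/mol over the calculated value.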